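`C1CC1[N+:6](=[CH2:4])[O-:9].c1cc([C:2]#[CH:3])co1`

On seeing these structures, the forecaster thought of a chain of three atoms that would run from C4 through N6 to O9. Let us put the whole drawing on the board: `C1CC1[N+:6](=[CH2:4])[O-:9].c1cc([C:2]#[CH:3])co1>>c1cc([C:2]2=[CH:3][O:9][N:6](C3CC3)[CH2:4]2)co1`. As drawn, from left to right, this step is a 1,3-dipolar cycloaddition of a nitrone to an alkyne. Partner A is `[CH2:4]=[N+:6]([O-:9])C1CC1`, which bears C4, N6 and O9, and partner B is `[CH:3]#[C:2]c1ccoc1`, which bears C2 and C3.

We read the drawing slowly. C4 is a methylene end with two hydrogens, joined to N6 by a double bond. N6 bears the cyclopropyl group and carries the positive formal charge, and O9 carries the negative one. On the other molecule, C2 bears the furan ring and C3 is the terminal carbon of the triple bond. Two bonds form, C4-C2 and O9-C3, so a ring of five atoms closes through C2, C3, O9, N6 and C4. In that ring C4-N6 has dropped to a single bond, and C2-C3 remains as a double bond.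

Now the forecaster's reasoning, which we write on the left of the board. The forecaster reasoned that the alkyne would have to bend on the way to the saddle point. It thought that a start from the complex of the two partners would already have paid part of the price of joining two molecules. It judged that the furan ring would make C2 harder to approach than the terminal C3, and it expected this to nudge the barrier upward. The forecaster argued that O9-C3 would therefore be the shorter of the two forming bonds at the transition state. It concluded that the alkyne would be only partly bent and the transition state central.

We turn to the right of the board and the calculation. We begin with the saddle point itself, which has a single imaginary frequency of 419i cm-1. Of the stretching of the two forming bonds in the imaginary mode, C4-C2 makes up 62%, and of the stretching of the two forming bonds in the imaginary mode, O9-C3 makes up 38%. Take the carbon-carbon contact: the optimised structure has C4-C2 measuring 2.21 Å at the transition state, and the forecast of 2.30 Å for C4-C2 turned out 0.09 Å too long, which counts as a hit. At the oxygen end of the chain we find O9-C3 measuring 2.06 Å. The forecast of 2.18 Å for O9-C3 turned out 0.12 Å too long, which counts as a hit. For scale, the closed ring has C4-C2 measuring 1.51 Å at the product end of the path and O9-C3 measuring 1.36 Å.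

How high is the climb? We agree on a convention: unless something else is named, barriers are counted from the complex of the two partners and given in free energy (low modes after Grimme, 1 atm), in the gas phase, at PBE0-D3(BJ)/def2-TZVP//B3LYP-D3(BJ)/def2-SVP. One set of structures, the saddle point and the minima on both sides as optimised at B3LYP-D3(BJ)/def2-SVP, gives a barrier in free energy (low modes after Grimme, 1 atm) above the complex of the two partners in the gas phase of 20.2 kcal/mol at B3LYP-D3(BJ)/def2-SVP, 22.8 kcal/mol at M06-2X/6-311+G(d,p), 22.8 kcal/mol at ωB97M-V/def2-TZVP, 24.3 kcal/mol at ωB97X-D/def2-TZVP and 20.3 kcal/mol at PBE0-D3(BJ)/def2-TZVP. The blind forecast of 26.0 kcal/mol for the barrier in free energy (low modes after Grimme, 1 atm) above the complex of the two partners at PBE0-D3(BJ)/def2-TZVP//B3LYP-D3(BJ)/def2-SVP in the gas phase turned out 5.7 kcal/mol too high.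

Across the whole step the calculation has a reaction energy of -37.4 kcal/mol in free energy (low modes after Grimme, 1 atm) between the minima at the two ends of the path at PBE0-D3(BJ)/def2-TZVP//B3LYP-D3(BJ)/def2-SVP in the gas phase.

What does it cost to bring each partner into its shape at the saddle point? The electronic distortion energy of partner A at B3LYP-D3(BJ)/def2-SVP in the gas phase, 12.2 kcal/mol, and that of partner B, 12.3 kcal/mol, are about the same. Against this stands an electronic interaction energy of -13.6 kcal/mol between the two distorted partners at the transition state at B3LYP-D3(BJ)/def2-SVP in the gas phase. And the frontier orbitals? The gap from the HOMO of partner A to the LUMO of partner B at B3LYP-D3(BJ)/def2-SVP, 5.6 eV, and the gap from the HOMO of partner B to the LUMO of partner A at B3LYP-D3(BJ)/def2-SVP, 5.7 eV, are about the same.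

Next come the electrons and the bonds. By bond order is meant the Wiberg bond order in the IAO basis, by charge the IAO charge, at B3LYP-D3(BJ)/def2-SVP. Partner A has given up 0.05 e of charge at the transition state, and partner B has taken up 0.05 e of charge at the transition state. Among the bonds already present at the start, the saddle point has a bond order of 2.41 for C2-C3 at the transition state, a bond order of 1.39 for C4-N6 and a bond order of 1.22 for N6-O9. For the two new bonds, the bond order of C4-C2 at the transition state, 0.34, and that of O9-C3, 0.35, are about the same. C4-C2 stands at 34% of its change in bond order at the transition state, and O9-C3 stands at 31% of its change in bond order. The two forming bonds have made 32% of their change in bond order on average, with a synchronicity of 0.95 at the transition state. C4-C2 and O9-C3 are about equally far along at the transition state, and along the path the bonds change in one stage.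

Where on the path does the saddle point stand? The blind forecast that the transition state would be central does not hold: the saddle point is early.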